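The forecaster thought of one short hop on seeing the two structures. I set them down: `CC#[C:2][NH:3][C-:6]=[NH2+:8]>>[H]/[N:3]=[C:6](\[C:2]#CC)[NH2:8]`. I read the labels now. On the left, C6 stands between N3 and N8. C6 bears the minus charge and N8 bears the plus charge. N3 holds C2, the near end of a triple bond, and the far end of that triple bond holds a methyl group. On the right, C2 stands on C6 and the triple bond is intact. So C6-C2 forms and N3-C2 breaks. C6-N3 rises to a double bond. C6-N8 drops to a single bond. That is the whole change, and I commit to it.

Now I follow the forecaster. It pictured the alkynyl group moving across from N3 to C6 in one bridged arrangement. It pictured C2 bound to N3 and to C6 at once, in a three-membered bridge. The forecaster reasoned that the lone pair on C6 would attack C2 while N3-C2 loosened. It argued that the triple bond could accept electron density in that bridge. The forecaster judged the shift feasible but costly. It argued that the two nitrogens would weaken the appetite of C6 for a migrating group. It reasoned that N3-C2 would demand energy before the new bond had developed. It guessed a figure for the barrier from those two costs. The forecaster expected N3-C2 to be stretched at the saddle point and C6-C2 to be still unfinished. It guessed a length for each. The forecaster reasoned that the symmetry of a bridged shift would keep the transition state midway in bond order. It concluded that the transition state would be central.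

The forecast ends there. Now I turn to the calculation, one item at a time. I need the convention before any energy. Barriers are counted from the minimum at the reactant end of the path; unless something else is named they are given in electronic energy, in the gas phase, at ωB97M-V/def2-TZVP//B3LYP-D3(BJ)/def2-SVP. I start with the two ends of the path. The path carries a -31.2 kcal/mol reaction energy in electronic energy between the minima at the two ends of the path at ωB97M-V/def2-TZVP//B3LYP-D3(BJ)/def2-SVP in the gas phase. Next I go to the top of the path. The climb comes out in the calculation as a 59.6 kcal/mol barrier in electronic energy above the minimum at the reactant end of the path at ωB97M-V/def2-TZVP//B3LYP-D3(BJ)/def2-SVP in the gas phase. The blind forecast of 29.0 kcal/mol for the barrier in electronic energy above the minimum at the reactant end of the path at ωB97M-V/def2-TZVP//B3LYP-D3(BJ)/def2-SVP in the gas phase was 30.6 kcal/mol too low.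

Now the saddle point itself. I take the new bond. The computed product has C6-C2 measuring 1.45 Å at the product end of the path. The saddle point has C6-C2 measuring 1.54 Å at the transition state. The forecast of 2.05 Å for C6-C2 was 0.51 Å too long.

Now the bond that breaks. I begin with N3-C2 measuring 1.36 Å at the reactant end of the path. Next comes N3-C2 measuring 1.59 Å at the transition state. The forecast of 1.75 Å for N3-C2 was 0.16 Å too long.

I want a second measure beside the lengths. The bond orders are of Wiberg's kind, in the IAO basis and the charges are IAO charges, at B3LYP-D3(BJ)/def2-SVP. The saddle point carries a C6-C2 bond order of 0.79 at the transition state and an N3-C2 bond order of 0.68. The other two bonds belong here too. Their values are a C6-N8 bond order of 1.31 and a C6-N3 bond order of 1.22. How far has each bond come? C6-C2 has covered 74% of the way to its product bond order. N3-C2 has covered 41% of the way to its product bond order. I compare the pair. At the transition state, C6-C2 is further along than N3-C2.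

I check the charges on two atoms. The calculation has -0.12 e on C6 at the reactant end of the path and 0.04 e on C6 at the transition state. Beside them I set -0.25 e on N3 at the reactant end of the path and -0.39 e on N3 at the transition state.

What shape does the path have? The path has a single stage. Last comes the overall position. The two forming and breaking bonds have made 58% of their change in bond order on average at the transition state. The blind forecast that the transition state would be central holds: this is a central transition state.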